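`C[C:7]([CH3:2])=[CH:5]/[CH:6]=[N:9]/c1cc(F)cc(F)c1>>C[C:7](=[CH2:2])/[CH:5]=[CH:6]\[NH:9]c1cc(F)cc(F)c1`

`C[C:7]([CH3:2])=[CH:5]/[CH:6]=[N:9]/C1CC1>>C[C:7](=[CH2:2])/[CH:5]=[CH:6]\[NH:9]C1CC1`

As drawn, from left to right, either reaction is a [1,5] sigmatropic shift of hydrogen from a methyl group, cis to the imine carbon and facing the lone pair of nitrogen, to the nitrogen of a 1-azadiene, giving a dienamine.

The skeleton is the same in both reactions: C7 carries two methyl groups and is doubly bonded to C5, C5 is singly bonded to C6, and C6 is doubly bonded to N9. One of the two methyl groups contains C2, which holds the migrating hydrogen H2; the other takes no part in the bond changes as drawn. In each reaction the H2-N9 bond forms and the H2-C2 bond breaks. In the same step C2-C7 rises to a double bond, C7-C5 drops to a single bond, C5-C6 rises to a double bond and C6-N9 drops to a single bond. The one group that is changed stands directly on N9, an atom that gains a bond. In the 3,5-difluorophenyl member this group is a benzene ring bearing two fluorine atoms; in the cyclopropyl member it is a ring of three carbon atoms. Each product is a dienamine in which N9 holds the former H2, C6 and the changed group. C7 and N9 stand cis across the C5-C6 double bond, and C7 bears the methylene end C2 and the remaining methyl group.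

Gaps of 1.0 kcal/mol or less are left uncalled; for either member a barrier is the height above the reactant at its lowest located minimum; no structure is optimised anew in the solvent model: the geometries are the gas-phase ones; the kind of energy and the level stay the same throughout: electronic energy, at B3LYP-D3(BJ)/def2-SVP.

The 3,5-difluorophenyl member's barrier stands at 25.1 kcal/mol and the cyclopropyl member's at 28.6 kcal/mol in the gas phase; the gap is 3.5 kcal/mol, and the lower barrier is the 3,5-difluorophenyl member's.

In a conductor-like polarizable continuum model of acetonitrile, the 3,5-difluorophenyl member has a barrier of 25.4 kcal/mol and the cyclopropyl member one of 30.0 kcal/mol, a gap of 4.6 kcal/mol with the 3,5-difluorophenyl member as the lower.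

Going from the gas phase to the conductor-like model of acetonitrile, the barrier of the 3,5-difluorophenyl member moves by +0.3 kcal/mol, that of the cyclopropyl member by +1.4 kcal/mol; the gap between the two, counted as the cyclopropyl member's barrier less the 3,5-difluorophenyl member's, changes from +3.5 kcal/mol to +4.6 kcal/mol, by 1.1 kcal/mol.

With 163 pairs of 135 reactions of this class counted, a barrier's move has a median size of 0.5 kcal/mol, a gap's move one of 0.4 kcal/mol, and eight of ten gaps move by no more than 1.0 kcal/mol; where the gap is called in the gas phase, in 91 pairs, the order holds in the conductor-like model of acetonitrile in 85, turns in none and is too close to call in 6; this pair is among those counted.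

Should a further pair of this class come up, take the gap in the gas phase as the estimate of the gap in the conductor-like model of acetonitrile, usually to within 1.0 kcal/mol; the barriers themselves move somewhat further: 0.5 kcal/mol in the median against 0.4 kcal/mol, less than twice as far; these numbers leave aside how near the continuum model comes to the truth.

This pair's gap moves by 1.1 kcal/mol, beyond the allowance of 1.0 kcal/mol; the 3,5-difluorophenyl member has the lower barrier in the gas phase and in the conductor-like model of acetonitrile alike: the order holds.

How often such an estimate holds was counted on some computed cases of the class; for further cases it may hold less often.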